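`Clc1cccc([N:7]=[N+:5]=[N-:2])c1.C=CC(=O)[CH:4]=[CH2:6]`

I start with the groups on the reacting atoms. The azide chain runs N7, N5, N2, with the chlorophenyl ring on N7 and N2 as the bare end. On the other molecule, C4 carries the carbonyl group and C6 is a methylene end. The other side of that carbonyl carbon holds a second vinyl group. Here is the step as drawn: `Clc1cccc([N:7]=[N+:5]=[N-:2])c1.C=CC(=O)[CH:4]=[CH2:6]>>C=CC(=O)[C@H:4]1[N:2]=[N:5][N:7](c2cccc(Cl)c2)[CH2:6]1`.

As drawn, from left to right, this step is a 1,3-dipolar cycloaddition of an azide to an alkene.

I read the changes off the drawing. N7-C6 forms. N2-C4 forms. C6-C4 drops to a single bond, and N7-N5 drops to a single bond. So a five-membered ring closes through N2, N5, N7, C6 and C4. The second vinyl group stays as drawn.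

The saddle point and the minima on both sides were optimised at B3LYP-D3(BJ)/def2-SVP. At the saddle point the reacting atoms form a ring of five atoms, and the carbonyl group on C4 is s-cis to the reacting C6-C4 double bond. Every other level here is a single point on those structures. That leaves me three questions. How high is the barrier at the geometry's own level? What does each other level give? How far does each one stand from the first?

First the convention: what follows is electronic energy at B3LYP-D3(BJ)/def2-SVP in the gas phase, with each barrier counted from the separated molecules, wherever nothing else is named. The calculation gives a 9.3 kcal/mol barrier in electronic energy above the separated molecules at B3LYP-D3(BJ)/def2-SVP in the gas phase. I take the other levels one at a time, and I note each one and move on. The first single point has a 16.2 kcal/mol barrier in electronic energy above the separated molecules at B3LYP/def2-SVP//B3LYP-D3(BJ)/def2-SVP in the gas phase. Next comes an 8.2 kcal/mol barrier in electronic energy above the separated molecules at B3LYP-D3(BJ)/6-31G(d)//B3LYP-D3(BJ)/def2-SVP in the gas phase. Then I write down an 11.7 kcal/mol barrier in electronic energy above the separated molecules at PBE0-D3(BJ)/def2-TZVP//B3LYP-D3(BJ)/def2-SVP in the gas phase. The remaining level has a 13.5 kcal/mol barrier in electronic energy above the separated molecules at ωB97X-D/def2-SVP//B3LYP-D3(BJ)/def2-SVP in the gas phase.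

Now the product side, level by level. The geometry's own level has a reaction energy that comes to -28.6 kcal/mol in electronic energy between the separate, relaxed molecules of the two sides at B3LYP-D3(BJ)/def2-SVP in the gas phase. Next stands a reaction energy that comes to -22.3 kcal/mol in electronic energy between the separate, relaxed molecules of the two sides at B3LYP/def2-SVP//B3LYP-D3(BJ)/def2-SVP in the gas phase. Then I write down a reaction energy that comes to -30.0 kcal/mol in electronic energy between the separate, relaxed molecules of the two sides at B3LYP-D3(BJ)/6-31G(d)//B3LYP-D3(BJ)/def2-SVP in the gas phase. After that I have a reaction energy that comes to -31.9 kcal/mol in electronic energy between the separate, relaxed molecules of the two sides at PBE0-D3(BJ)/def2-TZVP//B3LYP-D3(BJ)/def2-SVP in the gas phase. The remaining level has a reaction energy that comes to -35.2 kcal/mol in electronic energy between the separate, relaxed molecules of the two sides at ωB97X-D/def2-SVP//B3LYP-D3(BJ)/def2-SVP in the gas phase.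

Now I go back to the barrier and take each level against the geometry's own, in the same order. In electronic energy in the gas phase, the change from B3LYP-D3(BJ)/def2-SVP to B3LYP/def2-SVP//B3LYP-D3(BJ)/def2-SVP raises the barrier, counted from the separated molecules, by 6.9 kcal/mol. Next, in electronic energy in the gas phase, the change from B3LYP-D3(BJ)/def2-SVP to B3LYP-D3(BJ)/6-31G(d)//B3LYP-D3(BJ)/def2-SVP lowers the barrier, counted from the separated molecules, by 1.1 kcal/mol. Then, in electronic energy in the gas phase, the change from B3LYP-D3(BJ)/def2-SVP to PBE0-D3(BJ)/def2-TZVP//B3LYP-D3(BJ)/def2-SVP raises the barrier, counted from the separated molecules, by 2.4 kcal/mol. Finally, in electronic energy in the gas phase, the change from B3LYP-D3(BJ)/def2-SVP to ωB97X-D/def2-SVP//B3LYP-D3(BJ)/def2-SVP raises the barrier, counted from the separated molecules, by 4.2 kcal/mol.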